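The forecaster saw the structures, the bonds that change, the level and the medium. It saw no number of the calculation. I start where it started, with the drawing.

`C=C/[CH:5]=[C:7](c1cccnc1)\[CH:4]=[CH:3]/[CH3:9]>>C=C[CH2:5]/[C:7](c1cccnc1)=[CH:4]\[CH:3]=[CH2:9]`

As drawn, from left to right, this step is a [1,5]-sigmatropic hydrogen shift.

I read the chain atom by atom. C9 is a methyl carbon and carries H9. C9 is bonded to C3, C3 is double-bonded to C4, C4 is bonded to C7, and C7 is double-bonded to C5. C7 carries the pyridine ring. C5 carries a vinyl group. That is the left side. On the right side, the former H9 sits on C5, and C9 is a terminal methylene carbon. So H9 travels from one end of a five-carbon array to the other: C9, C3, C4, C7, C5.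

Now I commit to the bookkeeping. H9-C9 breaks. H9-C5 forms. C9-C3 rises to a double bond. C3-C4 drops to a single bond. C4-C7 rises to a double bond. C7-C5 drops to a single bond. The vinyl group and the ring stay as drawn. I fix that before I touch any energy.

Now the forecaster's reasoning. The forecaster reasoned that H9 must bridge two carbons in a cyclic geometry. It reasoned that this bridging gives an open chain an intrinsic barrier. The forecaster expected the product to lie above the reactant, with the outer vinyl group lost from the conjugation. The forecaster thought this would push the barrier above that of a symmetric case. The pyridine ring on C7 should add some conjugation with the transition state, and its effect on the barrier should stay small. The forecaster expected both carbon-hydrogen distances to stretch to much the same value. It expected the forming bond to be slightly the shorter of the two. The forecaster judged the geometry symmetric enough to call the transition state central.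

Now I turn to the calculation. Unless the sentence names something else, read every energy as enthalpy at ωB97M-V/def2-TZVP on geometries from B3LYP-D3(BJ)/def2-SVP in the gas phase and every barrier as measured from the reactant at its lowest located minimum. I settle the medium, and then I go to the height.

At B3LYP-D3(BJ)/def2-SVP, in electronic energy, the SMD (solvation model based on density) continuum model of acetonitrile in place of the gas phase moves the barrier, counted from the reactant at its lowest located minimum, by 0.3 kcal/mol: the two values count as about the same. At B3LYP-D3(BJ)/def2-SVP, in electronic energy, the SMD (solvation model based on density) continuum model of toluene in place of the gas phase moves the barrier, counted from the reactant at its lowest located minimum, by 0.2 kcal/mol: the two values count as about the same.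

Now the height across the levels. One set of structures, the saddle point and the minima on both sides as optimised at B3LYP-D3(BJ)/def2-SVP, gives a barrier in enthalpy above the reactant at its lowest located minimum in the gas phase of 33.8 kcal/mol at B3LYP-D3(BJ)/def2-SVP, 35.3 kcal/mol at B3LYP-D3(BJ)/6-31G(d), 32.0 kcal/mol at PBE0-D3(BJ)/def2-SVP, 35.3 kcal/mol at ωB97X-D/def2-SVP and 36.8 kcal/mol at ωB97M-V/def2-TZVP. The blind forecast of 35.0 kcal/mol for the barrier in enthalpy above the reactant at its lowest located minimum at ωB97M-V/def2-TZVP//B3LYP-D3(BJ)/def2-SVP in the gas phase was 1.8 kcal/mol too low, which counts as a hit.

Next I go to the saddle point. The calculation locates it with a single imaginary frequency of 1552i cm-1. The path has a single stage.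

I take the breaking bond. The optimised structures have H9-C9 at 1.10 Å at the reactant end of the path and H9-C9 at 1.42 Å at the transition state. The forecast of 1.44 Å for H9-C9 was 0.02 Å too long, which counts as a hit.

Now the forming bond, read from the other side. Here the structures have H9-C5 at 1.11 Å at the product end of the path and H9-C5 at 1.46 Å at the transition state. The forecast of 1.42 Å for H9-C5 was 0.04 Å too short, which counts as a hit.

How far have the bonds come at that point? By bond order is meant the Wiberg bond order in the IAO basis, by charge the IAO charge, at B3LYP-D3(BJ)/def2-SVP. The two bonds at the hydrogen stand with a bond order of 0.43 for H9-C5 at the transition state and a bond order of 0.47 for H9-C9. The carbon chain carries a bond order of 1.41 for C9-C3 and a bond order of 1.44 for C4-C7. Beside them stand a bond order of 1.42 for C3-C4 and a bond order of 1.25 for C7-C5.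

I compare the charges atom by atom. The migrating hydrogen has H9 with a charge of 0.14 e at the reactant end of the path and H9 with a charge of 0.14 e at the transition state. The carbon it leaves has C9 with a charge of -0.39 e at the reactant end of the path and C9 with a charge of -0.34 e at the transition state. The carbon it reaches has C5 with a charge of -0.15 e at the reactant end of the path and C5 with a charge of -0.21 e at the transition state.

Now I put the progress in one place. H9-C5 stands at 47% of its change in bond order, and H9-C9 stands at 52% of its change in bond order. The two forming and breaking bonds have made 49% of their change in bond order on average. The saddle point has a synchronicity of 0.95 at the transition state. In the motion itself, H9-C5 makes up 51% of the stretching of the two forming and breaking bonds in the imaginary mode, and H9-C9 makes up 49% of the stretching of the two forming and breaking bonds in the imaginary mode. H9-C9 and H9-C5 are about equally far along at the transition state, and along the path H9-C9 and H9-C5 change together.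

One question is left: where does the saddle point stand on the path? The blind forecast that the transition state would be central holds: the transition state is central.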